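In `[CH2:2]=[CH:9][C@]1(CC[C@]23[C@]4(OC(C3=C1)=O)CCCC(C)(C)[C@@H]4C(=O)O2)C.C1CCCCC1[C:6]#[N+:1][O-:5]>>CC1([C@H]2[C@@]3(CCC1)[C@]1(OC2=O)CC[C@@](C=C1C(=O)O3)([C@@H:9]1[O:5][N:1]=[C:6]([CH2:2]1)C1CCCCC1)C)C`, C9 of the substrate's alkene is bonded to a quaternary ring carbon bearing a methyl group, and C2 is the terminal methylene carbon of that alkene. In the cyclohexyl nitrile oxide, C6 carries the cyclohexyl ring and is triply bonded to N1, which bears a formal positive charge. O5, bonded to N1, bears a formal negative charge.

Read left to right, the step is a cycloaddition of a nitrile oxide to a terminal alkene. Between the two sides, C2-C6 and C9-O5 are new bonds, C2-C9 becomes single, and C6-N1 becomes double. The product carries a new five-membered ring, and the cyclohexyl group sits on it. Several questions are open. How long are the two new bonds at the saddle point? Have they come equally far? What has become of the bonds within each partner? Which partner gives up electrons? How high is the barrier, and where does the step finish? The neural network potential OrbMol v2 yielded both geometries and energies. The potential was built to copy ωB97M-V with def2-TZVPD. Geometries and energies both carry a correction from a small network trained on similar steps at the potential's target DFT level.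

The optimised transition state has lengths of 2.17 Å for C2-C6 and 2.30 Å for C9-O5 at the transition state. For comparison, the calculation shows C2-C6 measuring 1.51 Å in the path's last minimum and C9-O5 at 1.44 Å at the path's product end. How far has each bond changed? Here GFN2-xTB gave both the charges and the Wiberg bond orders. The two new bonds carry a C2-C6 bond order of 0.26 in the transition state and a C9-O5 bond order of 0.19. For the bonds joining the reacting atoms within each partner, the same structure has a C2-C9 bond order of 1.70, a C6-N1 bond order of 2.11 and an N1-O5 bond order of 1.35. As for the electrons, the substrate has given up electron density at the saddle point, and the cyclohexyl nitrile oxide has taken up electron density at the saddle point.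

That leaves the energies. Throughout, values are gas-phase electronic energy, counted from the isolated molecules. The calculation places the step at a 10.6 kcal/mol barrier. The overall balance is a reaction energy that comes to -51.4 kcal/mol between the separated, relaxed molecules of both sides. A single starting conformer lies behind the barrier.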